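Note to self, on a four-center exchange. What the forecaster could see: the drawn structures, the bonds that change, the level and the medium. What it could not see: any number of the calculation.

The reaction as drawn: `C[C:6](O)=[O:8].N[C:2](=O)[CH3:1]>>C[C:6](O)([O:8][C:2](N)=O)[CH3:1]`. Partner A is `[CH3:1][C:2](N)=O`, which bears C1 and C2, and partner B is `C[C:6](=[O:8])O`, which bears C6 and O8.

Reading the structures first. On partner A, C2 carries the amino group, the carbonyl oxygen and the methyl carbon C1. On partner B, C6 carries a methyl group, a hydroxy group and the carbonyl oxygen O8. Across the arrow, C1-C2 breaks, C6-C1 forms, O8-C2 forms, and C6-O8 drops to a single bond. So C1 moves from C2 to C6, and O8 takes its place on C2. The reacting atoms form a ring of four atoms at the transition state.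

The forecaster reasoned that two features would set the cost of the step. It reasoned that C1 would have to leave a carbonyl carbon with no lone pair or pi system on the methyl group to ease a bridged geometry. It thought the passage between two carbon termini would suffer from poor orbital overlap. It also expected poor thermodynamics, with an unstabilized tetrahedral center in the product. The forecaster inferred that an endothermic step of this kind would put the transition state well toward the product. It expected C1-C2 to be considerably stretched and C6-C1 to be fairly short at that point. The forecaster guessed a figure for the barrier, a length for C1-C2, a length for C6-C1, and a late transition state.

Now the height of the climb. Unless something else is named, an energy here is an electronic energy at ωB97M-V/def2-TZVP on geometries from B3LYP-D3(BJ)/def2-SVP in the gas phase, and a barrier is counted from the separated molecules. The barrier in electronic energy above the separated molecules in the gas phase, always with the saddle point and the minima on both sides as optimised at B3LYP-D3(BJ)/def2-SVP, comes to 84.1 kcal/mol at B3LYP-D3(BJ)/def2-SVP, 87.7 kcal/mol at M06-2X/def2-TZVP and 87.6 kcal/mol at ωB97M-V/def2-TZVP. The blind forecast of 70.0 kcal/mol for the barrier in electronic energy above the separated molecules at ωB97M-V/def2-TZVP//B3LYP-D3(BJ)/def2-SVP in the gas phase was 17.6 kcal/mol too low.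

Where does the cost sit? The electronic distortion energy of partner A at B3LYP-D3(BJ)/def2-SVP in the gas phase, 62.9 kcal/mol, is larger than that of partner B, 17.1 kcal/mol. Beside those two stands an electronic interaction energy of 4.0 kcal/mol between the two distorted partners at the transition state at B3LYP-D3(BJ)/def2-SVP in the gas phase.

The geometry next, with the new carbon-carbon bond. The path finishes with C6-C1 measuring 1.53 Å at the product end of the path, against C6-C1 measuring 2.17 Å at the transition state. The forecast of 2.15 Å for C6-C1 was 0.02 Å too short, which counts as a hit.

On the other side of the ring, the path opens with C1-C2 measuring 1.52 Å at the reactant end of the path, against C1-C2 measuring 2.08 Å at the transition state. The forecast of 2.05 Å for C1-C2 was 0.03 Å too short, which counts as a hit.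

The carbon-oxygen bond that closes the exchange has O8-C2 measuring 1.35 Å at the product end of the path, against O8-C2 measuring 1.70 Å at the transition state.

Then the electrons. The charges are IAO charges and the bond orders are of Wiberg's kind, in the IAO basis, at B3LYP-D3(BJ)/def2-SVP. The carbonyl of partner B shows a C6-O8 bond order of 1.20 at the transition state. Across the two new bonds, the bond order of C6-C1 at the transition state, 0.32, is smaller than that of O8-C2, 0.49. As for charge moving between the molecules, partner A has taken up 0.06 e of charge at the transition state, and partner B has given up 0.06 e of charge at the transition state.

How far has each bond come? C6-C1 stands at 32% of its change in bond order at the transition state, O8-C2 stands at 46% of its change in bond order, and C1-C2 stands at 60% of its change in bond order. The three forming and breaking bonds have made 46% of their change in bond order on average. Along the path the bonds change in one stage. The blind forecast that the transition state would be late does not hold: the transition state is central.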